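What happens to the barrier of this step between two kinds of calculation, and what do I allow for on the next step of its kind?

Start with the groups around the reacting atoms, as drawn in `[H]/N=[C:2](\C[CH:6]=[C:3](N)N)[NH2:8]>>[H]/N=[C:2]1\C[CH:6]1[C:3](N)(N)[NH2:8]`. In this step, as in every member of its class, a carbon-carbon bond forms, a carbon-nitrogen bond forms, a carbon-nitrogen bond breaks and a carbon-carbon double bond becomes a single bond; the members are steps that start from one molecule, all from two public data sets and recomputed here. In the steps of one class the same bonds change and the same ones share an atom; the members have at most 10 non-hydrogen atoms.

The reactant is an open chain of four carbons with no ring. At one end, C2 carries an imino group and the amino group of N8, and it is bonded to a methylene carbon. That methylene carbon joins C6, which bears one hydrogen and is double-bonded to C3, the other end of the chain. C3 holds two amino groups. C2 and C6 stand apart with the methylene carbon between them, and N8 is bonded to C2 alone.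

The amino group of N8 changes carbon: C2-N8 breaks and C3-N8 forms. C2-C6 forms in the same step, and C3-C6 drops to a single bond. New in the product is a three-membered carbon ring of C2, C6 and the methylene carbon, with the imino group on the ring atom C2 and with C3 attached to C6 as a carbon bearing three amino groups.

Gas phase, electronic energies, barriers from the minimum at the reactant end of the path; the geometries come from B3LYP-D3(BJ)/def2-SVP. From B3LYP/def2-SVP to B3LYP-D3(BJ)/def2-SVP this step's barrier goes from 82.1 kcal/mol to 81.4 kcal/mol: by -0.7 kcal/mol. In its class, 182 steps computed alike, the same change comes to -0.7 kcal/mol in the median and to between -1.8 kcal/mol and +0.2 kcal/mol in eight of ten: this step lies inside that span. The class moves by -0.7 kcal/mol in the median, by less than its allowance; on a single step the median may help or not; for a next step of this class computed alike, add the class's median to its barrier at B3LYP/def2-SVP and allow 1.1 kcal/mol either way for the barrier at B3LYP-D3(BJ)/def2-SVP: eight of ten or more of the counted steps lay inside. Left as it stands, this step's 82.1 kcal/mol at B3LYP/def2-SVP lies 0.7 kcal/mol from its barrier at B3LYP-D3(BJ)/def2-SVP; adding the median gives 81.4 kcal/mol and leaves 0.0 kcal/mol: within the allowance. This step is one of the 182 steps counted.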